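On the board we have an epoxide, a three-membered ring of two carbons and one oxygen. One ring carbon carries an amino group and a vinyl group, the other a ketene arm. The product is an open chain with a vinyl ketone at one end and a primary amide at the other, joined by a carbon-carbon double bond.

`C=[CH:5][C:6]1(N)[O:4][CH:1]1[CH:3]=[C:7]=O>>C=[CH:5][C:7](=O)/[CH:3]=[CH:1]\[C:6](N)=[O:4]`

C7-C5 forms, C6-C5 breaks and C1-O4 breaks.

The IAO charges on the labelled atoms, at B3LYP-D3(BJ)/def2-SVP, in e, each at the reactant end of the path, at the transition state and at the product end: C5 -0.15, -0.20, -0.15; C6 0.29, 0.36, 0.42; O4 -0.44, -0.58, -0.48; C1 0.07, -0.02, -0.20; C3 -0.38, -0.27, -0.13; C7 0.44, 0.44, 0.37.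

O4 is the ring oxygen of the epoxide and becomes the carbonyl oxygen of the amide, and on the way to the transition state O4 has become more negative by 0.14 e: the largest such shift among the labelled atoms. C3 is the ketene carbon that bears a hydrogen, between the epoxide carbon C1 and the ketene carbonyl carbon C7; among the labelled atoms C3 has become more positive by 0.11 e on the way to the transition state, more than any other.

Once more in the order reactant end of the path, transition state, product end, the bonds that change have these Wiberg orders (IAO basis, at B3LYP-D3(BJ)/def2-SVP): C7-C5 0.01, 0.39, 1.04; C6-C5 1.01, 0.82, 0.00; C1-O4 0.91, 0.25, 0.06; C6-O4 0.85, 1.18, 1.68; C1-C3 1.01, 1.56, 1.88; C7-C3 1.69, 1.24, 0.96.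

C1-O4 is the epoxide bond on the side of the ketene arm, and C6-C5 ties the vinyl group to the amino-bearing ring carbon. In the calculation, of the bonds that form or break, C1-O4, which breaks, has come furthest at the transition state, 78% of its change in bond order, and C6-C5, which breaks, least, 19%.

C7-C5 is the new link between the vinyl carbon and the ketene carbonyl carbon. In the mode that belongs to the single imaginary frequency of 529i cm-1 at the transition state, C7-C5 has the largest share of the stretching of the three forming and breaking bonds: 76%.

Reactant end of the path, transition state, product end: in that order, the sum of the Wiberg orders of the changing bonds that end at one atom: O4 (C1-O4 and C6-O4): 1.76, 1.43, 1.74, the transition state's the lowest of the three; C3 (C1-C3 and C7-C3): 2.70, 2.80, 2.84, the transition state's neither the lowest nor the highest of the three by as much as 0.10.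

For this vinyl migration with opening of the epoxide, through a ring of six reacting atoms at the transition state, the calculation gives a 45.9 kcal/mol barrier in electronic energy above the minimum at the reactant end of the path at ωB97M-V/def2-TZVP//B3LYP-D3(BJ)/def2-SVP in the gas phase.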